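`C/[C:8]([CH-:9][N+:6]#[C:3]c1ccccc1)=[N:2]\C1CC1`

The bond to be made is N2-C3 and no bond has to be broken, in the step `C/[C:8]([CH-:9][N+:6]#[C:3]c1ccccc1)=[N:2]\C1CC1>>C[c:8]1[cH:9][n:6][c:3](-c2ccccc2)[n:2]1C1CC1`. The step drawn here, read from left to right, is a ring closure of a C-imidoyl nitrile ylide to an imidazole. The reactant is an open chain that carries two formal charges: C9 bears a formal negative charge and one hydrogen, and N6 beside it bears a formal positive charge. N6 is tied to C3 by a triple bond, and C3 carries a phenyl group as its one other substituent. On the other side of C9 stands C8, which carries a methyl group and a double bond to N2. N2 carries a cyclopropyl group. Five atoms lie along the chain, N2, C8, C9, N6 and C3, and the new bond joins its two ends. No atom enters or leaves: reactant and product are isomers. In the product, N2-C3 closes a five-membered ring, an imidazole, and no formal charge remains. C3-N6, triple in the reactant, is a double bond in the ring. C8-N2 drops to a single bond, and C9-C8 rises to a double bond. N2 now bears C3, C8 and the cyclopropyl group; C3 now bears N2, N6 and the phenyl group. Both barriers are electronic energies in the gas phase, counted from the reactant at its lowest located minimum, on geometries from B3LYP-D3(BJ)/def2-SVP. From B3LYP-D3(BJ)/def2-SVP to ωB97M-V/def2-TZVP this step's barrier goes from 1.9 kcal/mol to 1.6 kcal/mol: by -0.3 kcal/mol. The moves of 77 steps computed alike in its class have the median -0.5 kcal/mol; eight of ten moves range from -1.1 kcal/mol to +1.0 kcal/mol: this step lies inside that span. The class's median move is small, -0.5 kcal/mol, so it is the allowance that counts; the ωB97M-V/def2-TZVP barrier of a next step computed alike is estimated from its B3LYP-D3(BJ)/def2-SVP barrier by adding the class's median, and 1.5 kcal/mol is the allowance: in the class itself that held for eight of ten or more of the steps. With no median added, this step's two barriers, 1.9 kcal/mol and 1.6 kcal/mol, are 0.3 kcal/mol apart; the sum with the median, 1.4 kcal/mol, is 0.2 kcal/mol off, within the allowance. This step is not among the 77 steps counted.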